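Student: How close can someone come to this transition state with only the drawing to work from?

Tutor: Let us start with what the forecaster could see, and what not. It had no number from the calculation. It did have the structures, the bonds that change, the level, the medium and the question. Here is the step as it was drawn: `COC(=O)[C@@:3]12[C@@H](C)[C@H](CO)[C@@H:1]([CH:4]=[CH:9]1)[O:2][C:6]2=O>>COC(=O)[C:3]1=[CH:9][CH:4]=[CH:1][C@@H](CO)[C@@H]1C.O=[C:6]=[O:2]`. The step drawn here, read from left to right, is a retro-Diels-Alder loss of carbon dioxide from the bicyclic adduct of a 2-pyrone and an alkene.

Read the labels with care. C3 carries the ester group and is joined to C9 and to C6, the lactone carbonyl carbon. C6 is joined through O2 to C1, and C1 is joined through C4 to C9, where C4 and C9 share the carbon-carbon double bond of the ring. Two bonds break, C3-C6 and C1-O2. C3-C9 and C4-C1 rise to double bonds, C9-C4 drops to a single bond, and O2-C6 rises to a double bond in the leaving carbon dioxide.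

From these structures the forecaster reasoned that the new conjugated diene and the release of a very stable small molecule should pay for the step. It expected the allylic position of C1 and the lone pairs of O2 to assist the cleavage of C1-O2. It expected the ester group on C3 to stabilise the C3-C9 double bond as it emerges. The forecaster thought that these features should make the step easier than in the unsubstituted parent. The forecaster argued that the loss of carbon dioxide would still not come easily. The forecaster pictured both breaking bonds already stretched at the transition state. It guessed a figure for the barrier and a length for each breaking bond. The forecaster judged the transition state to be central.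

Now to the computed saddle point, which has a single imaginary frequency of 475i cm-1. Take the carbon-carbon bond of the lactone. The optimised structures have C3-C6 measuring 1.54 Å at the reactant end of the path and C3-C6 measuring 1.81 Å at the transition state. The forecast of 2.25 Å for C3-C6 came out 0.44 Å too long. For the bond to oxygen, the same two points of the path show C1-O2 measuring 1.46 Å at the reactant end of the path and C1-O2 measuring 2.21 Å at the transition state. The forecast of 2.15 Å for C1-O2 came out 0.06 Å too short, which counts as a hit.

How far has each bond come? Bond orders are Wiberg bond orders in the IAO basis and charges are IAO charges, at B3LYP-D3(BJ)/def2-SVP. At the saddle point we find a C3-C6 bond order of 0.57 at the transition state and a C1-O2 bond order of 0.24. C3-C6 stands at 37% of its change in bond order, while C1-O2 stands at 73% of its change in bond order. On average the two breaking bonds stand at 55% of their change in bond order. The blind forecast that the transition state would be central holds: the transition state is central.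

On the timing, along the path the bonds change in one stage, and along the path C1-O2 changes before C3-C6. The vibration across the saddle point has its own division: C3-C6 makes up 64% of the stretching of the two breaking bonds in the imaginary mode, and C1-O2 makes up 36% of the stretching of the two breaking bonds in the imaginary mode. Around the ring, the saddle point shows a C3-C9 bond order of 1.22 at the transition state, a C4-C1 bond order of 1.42 and a C9-C4 bond order of 1.47. In the leaving fragment it shows an O2-C6 bond order of 1.48. That oxygen is assigned O2 with a charge of -0.35 e at the reactant end of the path and O2 with a charge of -0.45 e at the transition state.

Now the energies. Unless something else is named, an energy here is an electronic energy at PBE0-D3(BJ)/def2-TZVP on geometries from B3LYP-D3(BJ)/def2-SVP in the gas phase, and a barrier is counted from the reactant at its lowest located minimum. The step as a whole comes to a -6.2 kcal/mol reaction energy in electronic energy between the separate, relaxed molecules of the two sides at PBE0-D3(BJ)/def2-TZVP//B3LYP-D3(BJ)/def2-SVP in the gas phase. Turning to the medium, going from the gas phase to a conductor-like polarizable continuum model of toluene at B3LYP-D3(BJ)/def2-SVP, in electronic energy, moves the barrier, counted from the reactant at its lowest located minimum, by 0.9 kcal/mol, which counts as about the same. For the other solvent, going from the gas phase to a conductor-like polarizable continuum model of acetonitrile at B3LYP-D3(BJ)/def2-SVP, in electronic energy, lowers the barrier, counted from the reactant at its lowest located minimum, by 1.8 kcal/mol. That leaves the height of the barrier itself. With the saddle point and the minima on both sides kept as optimised at B3LYP-D3(BJ)/def2-SVP, the barrier in electronic energy above the reactant at its lowest located minimum in the gas phase comes to 28.3 kcal/mol at B3LYP-D3(BJ)/def2-SVP, 36.8 kcal/mol at M06-2X/def2-TZVP, 36.2 kcal/mol at ωB97M-V/def2-TZVP, 34.4 kcal/mol at ωB97X-D/def2-TZVP and 32.8 kcal/mol at PBE0-D3(BJ)/def2-TZVP. The blind forecast of 28.0 kcal/mol for the barrier in electronic energy above the reactant at its lowest located minimum at PBE0-D3(BJ)/def2-TZVP//B3LYP-D3(BJ)/def2-SVP in the gas phase came out 4.8 kcal/mol too low.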